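Let us put the step on the board and look at it for a while: `[c:2]1(C)[n:7][n:11][c:10]([n:3][n:5]1)-c1ccc(C(Nc2nc(=O)n(cc2C)COC(CO)CO)=O)cc1.C1[CH:4]=[CH:9]C1>>c1cc(C(=O)Nc2nc(n(cc2C)COC(CO)CO)=O)ccc1[C@:10]12[N:11]=[N:7][C@:2](C)([C@@H:4]3CC[C@H:9]13)[N:5]=[N:3]2`

The forecaster pictured the tetrazine ring as an electron-poor four-atom diene and the cyclobutene as its two-atom partner. The forecaster saw the drawings, the changing bonds, the method and the questions, but no number. We take its reasoning on the barrier next. The four ring nitrogens should make the ring a strong acceptor with a low-lying empty orbital. The forecaster expected the amide on the aryl ring to help slightly. It expected the methyl group on C2 to donate weakly. It reasoned that the bent double bond of the cyclobutene would be higher in energy than that of an open alkene and easier to pyramidalize. It argued that dispersion and orbital attraction in the gas phase would pull the electronic barrier beneath a free-energy barrier. It concluded with one figure for the barrier.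

Then we come to the two new bonds. The forecaster expected the two ends of the ring to be inequivalent. It reasoned that the small methyl group would make C2 the less hindered end. It reasoned that advancing C2-C4 would place developing electron density and radical character on C10. It expected the aryl ring to stabilize them there. It thought the aryl group would have to twist at C10 during the approach. It concluded that C2-C4 would be somewhat shorter than C10-C9. It concluded with one length for each of the two bonds.

Now we read the drawing ourselves. C10 bears the aryl ring and C2 bears the methyl group. C10-C9 forms and C2-C4 forms, and C9-C4 becomes single. N5-N3 turns into a double bond, and N11-N7 becomes a double bond. N3-C10, C10-N11, C2-N5 and C2-N7 each drop to a single bond. The product holds all four nitrogen atoms of the ring.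

This is a cycloaddition of an alkene to a tetrazine, as far as the bicycle that still holds nitrogen. The source of both geometries and energies is the neural network potential OrbMol v2. The potential was fitted to ωB97M-V/def2-TZVPD. Geometries and energies both include a correction from a small network taught on related steps at the potential's target DFT level. The zero is the separate molecules, in gas-phase electronic energy.

How high is the climb? The computation yields a barrier of 8.8 kcal/mol. The blind forecast of 14.0 kcal/mol for the barrier was 5.2 kcal/mol too high. For the overall step we write down a reaction energy that comes to -29.6 kcal/mol between the separated, relaxed molecules of the two sides. The barrier belongs to one initial conformer.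

Now we look at the transition state itself. GFN2-xTB gave the Wiberg bond orders and the charges. The alkene carbons of the cyclobutene show a C9-C4 bond order of 1.52 at the saddle point. In the ring of the substrate, the bonds around C10 show an N3-C10 bond order of 1.23 and a C10-N11 bond order of 1.24. Around C2 stand a C2-N5 bond order of 1.23 and a C2-N7 bond order of 1.23. The nitrogen-nitrogen bonds show an N5-N3 bond order of 1.55 and an N11-N7 bond order of 1.54. The new bonds carry a C10-C9 bond order of 0.28 and a C2-C4 bond order of 0.31. Across the two partners, the substrate has taken up electron density at the saddle point, and the cyclobutene has given up electron density at the transition state.

Now the lengths. The product shows C10-C9 measuring 1.55 Å at the path's end and a C2-C4 distance of 1.54 Å at the product end. The saddle point has C10-C9 measuring 2.17 Å. The guess of 2.28 Å for C10-C9 was 0.11 Å too long. At the methyl-bearing end, the saddle point has C2-C4 of length 2.12 Å at the transition state. The guess of 2.17 Å for C2-C4 turned out 0.05 Å too long.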